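The bonds to be made and broken carry their atom labels in the reaction `CC(C)/[CH:3]=[S+:5]/[O-:8].Clc1cccc([CH:6]=[CH2:1])c1>>CC(C)[C@H:3]1[S:5][O:8][CH2:1][C@H:6]1c1cccc(Cl)c1`. The step drawn here, read from left to right, is a 1,3-dipolar cycloaddition of a sulfine (a thiocarbonyl oxide) to an alkene. This sulfine has two forms, and this step starts from the one with the larger group on carbon across from the oxygen; its barrier and reaction energy count from that form alone. Two bonds form, C3-C6 and O8-C1. The drawing has no bond that breaks outright: C3-S5 drops to a single bond, and C6-C1 drops to a single bond. In the sulfine `CC(C)/[CH:3]=[S+:5]/[O-:8]`, C3 is a carbon with one hydrogen and an isopropyl group, and it is doubly bonded to S5. S5 bears a formal positive charge and is singly bonded to O8, which bears a formal negative charge. The alkene `[CH2:1]=[CH:6]c1cccc(Cl)c1` is a vinyl group on a benzene ring, with a chlorine meta to that vinyl group on the ring. Its inner carbon, C6, holds the aryl ring and one hydrogen, and its outer carbon, C1, is a methylene end with two hydrogens. The product `CC(C)[C@H:3]1[S:5][O:8][CH2:1][C@H:6]1c1cccc(Cl)c1` carries no formal charges. Its ring of five atoms runs through C3, S5, O8, C1 and C6, with sulfur and oxygen as neighbours. The isopropyl group and the aryl ring stand on neighbouring ring carbons, and both of these carbons, C3 and C6, are stereocentres as drawn. As its zero a barrier has the separated molecules; the level is B3LYP-D3(BJ)/def2-SVP throughout, and the kind of energy is electronic; a solvent model enters by single points alone, on the geometries optimised in the gas phase. This step's barrier stands at 4.9 kcal/mol in the gas phase and at 7.7 kcal/mol in a conductor-like polarizable continuum model of acetonitrile: the change of medium shifts the barrier by +2.8 kcal/mol. In the class as counted, 492 steps, the shift of the barrier has +2.5 kcal/mol as its median and +1.2 kcal/mol to +3.6 kcal/mol as the span of eight in ten; this step belongs to those counted and lies within that span. If a further step of this class is in question, its barrier in the gas phase plus 2.5 kcal/mol stands for the one in the conductor-like model of acetonitrile, in most cases within 1.3 kcal/mol (so far does the span reach from its median); the margin is as wide as the shift scatters in the class and says nothing of a model's accuracy; more than half of the median shift is margin here (1.3 kcal/mol of 2.5 kcal/mol): the direction carries to a further step, the size much less so. With this step's own numbers the rule reads 4.9 kcal/mol plus 2.5 kcal/mol, or 7.4 kcal/mol, while the conductor-like model of acetonitrile gives 7.7 kcal/mol, and that leaves 0.3 kcal/mol, inside the margin; with nothing added the gap would be 2.8 kcal/mol.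

How often such an estimate holds was counted on some computed cases of the class; for further cases it may hold less often.

A basis as small as def2-SVP describes oxidised sulfur poorly. B3LYP-D3(BJ)/def2-SVP puts this step's gas-phase barrier too low: on the same geometries ωB97M-V/def2-TZVP gives 16.6 kcal/mol.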